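`C[C:6](=O)[O:9]/[CH:5]=[CH:3]\[CH:4]=[N:1]\c1cccc(Cl)c1>>C[C:6](=O)[N:1](c1cccc(Cl)c1)/[CH:4]=[CH:3]\[CH:5]=[O:9]`

`C[C:6](=O)[O:9]/[CH:5]=[CH:3]\[CH:4]=[N:1]\C(F)F>>C[C:6](=O)[N:1](C(F)F)/[CH:4]=[CH:3]\[CH:5]=[O:9]`

One class holds both reactions shown: taken from left to right as drawn, either one is a 1,5-shift of an acyl group from oxygen to nitrogen.

Both reactions carry the same acetyl group, with C6 as its carbonyl carbon, and the same chain of five atoms: O9, C5, C3, C4 and N1. On the left-hand side of each reaction the acetyl group stands on O9, at the oxygen end of the chain, and double bonds link C5 to C3 and C4 to N1. On the right-hand side the acetyl group stands on N1, at the nitrogen end of the chain, as an amide, and C5 and O9 belong to an aldehyde group at the opposite end. The right-hand side has the new bond N1-C6, and O9-C6 is lost. C4-C3 rises to a double bond, and C5-O9 rises to a double bond. N1-C4 drops to a single bond, and C3-C5 drops to a single bond. The one group changed is the group on N1: the 3-chlorophenyl member has a 3-chlorophenyl ring there, and the difluoromethyl member has a difluoromethyl group. On both sides of each reaction this group sits directly on N1, an atom whose bonds change. In the 3-chlorophenyl member a ring carbon is bonded to N1, with the chlorine meta to that carbon. In the difluoromethyl member the carbon bearing both fluorines is bonded to N1.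

Lower means further towards the negative; at 1.0 kcal/mol or less apart, two reaction energies are too close to call; in the solvent model no structure is relaxed again: reactants and products stand as optimised in the gas phase; the reaction energies compared are electronic ones, from the single level B3LYP-D3(BJ)/def2-SVP; right-hand side less left-hand side, taken between the reactant and the product, each at its lowest located minimum: that is either member's reaction energy.

The 3-chlorophenyl member has a reaction energy of -1.5 kcal/mol in the gas phase, the difluoromethyl member one of -5.9 kcal/mol; the difluoromethyl member's reaction energy is the lower of the two, by 4.4 kcal/mol.

The 3-chlorophenyl member's reaction energy in a conductor-like polarizable continuum model of acetonitrile amounts to -5.6 kcal/mol, the difluoromethyl member's to -4.4 kcal/mol: the 3-chlorophenyl member is lower in reaction energy by 1.2 kcal/mol.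

On paper, the difluoromethyl member's reaction forwards and the 3-chlorophenyl member's backwards add up to an exchange, whose energy is the difluoromethyl member's reaction energy less the 3-chlorophenyl member's.

Between the gas phase and the conductor-like model of acetonitrile the shifts in reaction energy are -4.1 kcal/mol for the 3-chlorophenyl member, +1.5 kcal/mol for the difluoromethyl member; the difference between the two changes by 5.6 kcal/mol, from -4.4 kcal/mol to +1.2 kcal/mol.

In this class, where 168 pairs of 147 reactions are counted, a pair's difference changes by a median of 1.1 kcal/mol, against 2.0 kcal/mol for a reaction energy alone, both as sizes; in eight pairs out of ten the change is 2.2 kcal/mol or less; of 107 pairs with a lower member in the gas phase, that member is still the lower in the conductor-like model of acetonitrile in 82, the other one in 2, and the call is too close in 23; this pair was itself counted.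

In the case of one more pair from this class, no correction is applied: the difference in the gas phase is taken over in the conductor-like model of acetonitrile, and eight times out of ten that misses by 2.2 kcal/mol or less; the ranking is kept in 82 of 107 ranked pairs; one reaction energy alone shifts by 2.0 kcal/mol in the median, more than the 1.1 kcal/mol of a difference but short of double; agreement between the two settings is counted; the accuracy of the continuum model is a separate matter.

Carried over unchanged, this pair's difference would be off by 5.6 kcal/mol, outside the 2.2 kcal/mol allowed; in the gas phase the lower reaction energy belongs to the difluoromethyl member, in the conductor-like model of acetonitrile to the 3-chlorophenyl member.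

How often such an estimate holds was counted on some computed cases of the class; for further cases it may hold less often.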